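Start with what you can read off the drawing, `CCOC[C:4]#[CH:9].C[S:6][OH:3]>>CCOC/[CH:4]=[CH:9]/[S@:6](C)=[O:3]`. The alkyne partner is `CCOC[C:4]#[CH:9]`: C9 is the terminal carbon and carries one hydrogen, and its triple-bonded neighbour C4 carries the ethoxymethyl group. The other partner is `C[S:6][OH:3]`: S6 carries a methyl group and O3, and O3 carries H3. Now you can list what must change. C4-H3 forms, C9-S6 forms and O3-H3 breaks. C4-C9 drops to a double bond, and S6-O3 rises to a double bond. In the drawn product C4 carries the former H3, C9 carries S6, and O3 stays on S6. The step drawn here, read from left to right, is a syn addition of a sulfenic acid to an alkyne over five centres, giving the vinyl sulfoxide.

What would you expect from these structures alone? The forecaster reasoned that O3-H3 would have to stretch and weaken before H3 could reach C4. It expected the oxygen to gain double-bond character only as the proton left, and it concluded that O3-H3 would change before C4-H3. The forecaster expected a single stage with no hidden intermediate, since the proton would already be in flight at the saddle. The forecaster judged that the step would be exothermic. It expected that driving force to be partly offset by the need to organise a cyclic array and disturb a strong hydroxyl bond. It guessed a barrier height from that balance, and it reasoned that the transition state would be central.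

Now follow the path from the reactant end. Keep two conventions in mind: barriers are counted from the complex of the two partners; unless something else is named they are given in electronic energy, in the gas phase, at B3LYP-D3(BJ)/def2-SVP, and bond orders are Wiberg bond orders in the IAO basis and charges are IAO charges.

Where does the transition state lie? The transition state lies at 42% of the stretch of the path in which the bonds change. The blind forecast that the transition state would be central does not hold: judged by how far the bond changes have come, the transition state is early.

How high is that saddle? The calculation gives a barrier in electronic energy above the complex of the two partners at ωB97M-V/def2-TZVP//B3LYP-D3(BJ)/def2-SVP in the gas phase that comes to 22.0 kcal/mol. The path itself carries a barrier in electronic energy above the complex of the two partners at B3LYP-D3(BJ)/def2-SVP in the gas phase that comes to 20.6 kcal/mol. The blind forecast of 19.0 kcal/mol for the barrier in electronic energy above the complex of the two partners at B3LYP-D3(BJ)/def2-SVP in the gas phase was 1.6 kcal/mol too low, which counts as a hit.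

Do C4-H3, C9-S6 and O3-H3 change together or one after the other? C9-S6 reaches half of its change at 42% of the stretch of the path in which the bonds change, C4-H3 reaches half of its change at 45% of that stretch, and O3-H3 reaches half of its change at 45% of that stretch. The blind forecast that O3-H3 would change before C4-H3 along the path stays open: the calculation does not settle it.

And at the transition state itself? At the transition state, C4-H3 and O3-H3 are about equally far along, and C9-S6 is further along than O3-H3 at the transition state.

Look next at H3 and S6: 50% into the stretch of the path in which the bonds change, the electronic energy at B3LYP-D3(BJ)/def2-SVP in the gas phase stands at 15.7 kcal/mol above the complex of the two partners; C4-H3 is 1.17 Å long (bond order 0.66), C9-S6 is 2.27 Å long (0.59), O3-H3 is 1.46 Å long (0.23).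

Stay with those two atoms for the next stretch of the path: 98% into that stretch the energy stands at -5.0 kcal/mol; C4-H3 is 1.10 Å long (bond order 0.85), C9-S6 is 1.87 Å long (0.83), O3-H3 is 1.89 Å long (0.06).

At 98% of that stretch the path is not yet at its end: the energy there lies 8.6 kcal/mol above the minimum at the product end of the path. The step comes with a reaction energy in electronic energy between the minima at the two ends of the path at B3LYP-D3(BJ)/def2-SVP in the gas phase that comes to -13.6 kcal/mol.

How many stages does the path have? The blind forecast that the path would run in one stage holds: the path has a single stage. Oxidised sulfur needs a larger basis than def2-SVP. On the same geometries the more reliable ωB97M-V/def2-TZVP gives this step a reaction energy of -22.6 kcal/mol.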